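Notes to self, working from `C/[N:1]=[C:7](\c1ccc(Cl)cc1)[O:2][C:9](C)=O>>C[N:1]([C:7](c1ccc(Cl)cc1)=[O:2])[C:9](C)=O`: one bond to make, N1-C9, and one to break, O2-C9.

As drawn, from left to right, this step is a Mumm rearrangement.

The left side is a single open-chain molecule. C7 carries a para-chlorophenyl ring, a double bond to N1 and a single bond to O2. N1 has a methyl group as its other substituent. O2 links C7 to C9, the carbonyl carbon of an acetyl group; the other partners of C9 are a carbonyl oxygen and a methyl group.

The right side is also a single molecule, an imide and an isomer of the left side. N1 there is bonded to three carbons: the methyl carbon, C7 and C9. C7-O2 rises to a double bond and C7-N1 drops to a single bond. C7 is a carbonyl carbon on this side, bearing the para-chlorophenyl ring. C9 is the second carbonyl carbon on N1, with N1 in the place O2 held on the left. O2 has C7 as its only partner, as a carbonyl oxygen. Neither side carries a formal charge as drawn.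

Electronic energies in the gas phase are used throughout; the geometries come from B3LYP-D3(BJ)/def2-SVP and stay the same at both levels; a reaction energy is the difference between the reactant and the product, each at its lowest located minimum. At B3LYP/def2-SVP this step's reaction energy is -17.8 kcal/mol; at B3LYP-D3(BJ)/def2-SVP it is -18.8 kcal/mol, a shift of -1.0 kcal/mol. Over 147 counted steps of this class, shifts run from -3.3 kcal/mol to -1.1 kcal/mol in eight cases of ten, with a median of -2.5 kcal/mol; among those counted, this step lies over that span. For a further step of this class, take 2.5 kcal/mol off the value at B3LYP/def2-SVP, and the result estimates that step's reaction energy at B3LYP-D3(BJ)/def2-SVP, give or take 1.4 kcal/mol, that span's farthest reach from its median; it is the shift's spread that the margin measures: how near either level comes to the true value is another matter. Applied to this step, the rule turns -17.8 kcal/mol into -20.3 kcal/mol (less 2.5 kcal/mol); the calculation at B3LYP-D3(BJ)/def2-SVP has -18.8 kcal/mol; the difference, 1.5 kcal/mol, is outside the margin.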